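In diazopropane, `CC[CH:6]=[N+:7]=[N-:5]`, C6 carries an ethyl group and one hydrogen and is doubly bonded to N7. N7 is the central atom of the chain C6, N7, N5 and bears a formal positive charge as drawn. The terminal N5 bears a formal negative charge and carries no substituent. In isobutene, `C[C:1](C)=[CH2:4]`, C1 carries two methyl groups and is doubly bonded to C4. C4 is a methylene end, with two hydrogens and no other group. The ethyl group thus stands on a reacting carbon of one molecule, and the two methyl groups stand on a reacting carbon of the other.

The two molecules join in one reaction step. C6-C1 forms between the carbon bearing the ethyl group and the carbon bearing the two methyl groups, and N5-C4 forms between the terminal nitrogen and the methylene end. In the same step, C6-N7 drops to a single bond and C1-C4 drops to a single bond.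

The product, `CC[C@H:6]1[N:7]=[N:5][CH2:4][C:1]1(C)C`, contains every atom of both molecules and has a ring of five atoms: C6, N7, N5, C4 and C1, in that order around the ring. N7 and N5 are neighbours in the ring, are joined by a double bond as drawn, and carry neither a substituent nor a formal charge. C6 holds the ethyl group, its one hydrogen, N7 and C1, and it is drawn as a stereocentre with one configuration. C1 keeps both methyl groups and is bonded to C6 and C4. C4 is a ring methylene between C1 and N5. The ethyl group and the two methyl groups therefore sit on adjacent ring carbons.

For this reaction's class there is a card, counted over 55 reactions that we computed ourselves; as drawn, each is a 1,3-dipolar cycloaddition of a diazo compound to an alkene, and each has a path that joins its two ends; all of them are computed here along the path that bonds the substituted carbon of the alkene to the carbon end of the dipole, pair a diazo compound with a 1,1-disubstituted alkene, and vary in the group on the diazo carbon and in the second group on the carbon that bears a methyl group. A barrier counts from the separated molecules; all energies are electronic, at ωB97M-V/def2-TZVP//B3LYP-D3(BJ)/def2-SVP in the gas phase. On the card the middle eight tenths of the barriers run from 13.5 kcal/mol to 24.3 kcal/mol, around a median of 18.8 kcal/mol. Tried on its own members, each left out in turn, the median of the others misses the calculated barrier by 3.3 kcal/mol on the mean; 47% of these estimates lie within two kcal/mol. Made without this reaction, the estimate is 19.0 kcal/mol. The calculation gives a barrier of 18.3 kcal/mol. Among the card's barriers this one lies inside the span that holds eight of ten. At 0.7 kcal/mol too high, the estimate's miss is smaller than the card's mean error of 3.3 kcal/mol. At the saddle point, C6-C1: between 2.23 Å and 2.31 Å in eight of ten of the card's reactions, 2.27 Å by the card's estimate, 2.29 Å in the calculation; N5-C4: between 2.04 Å and 2.27 Å in eight of ten of the card's reactions, 2.12 Å by the card's estimate, 2.24 Å in the calculation. The saddle point is early, judged by how far the bond changes have come.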